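`O=c1o[cH:6][cH:8][cH:1][cH:7]1.CC[C:2](C(=O)OC)=[CH2:3]`

Start with the bonds: what has to be made or broken between C7, C2, C6 and C3 in `O=c1o[cH:6][cH:8][cH:1][cH:7]1.CC[C:2](C(=O)OC)=[CH2:3]>>CC[C@@:2]1(C(=O)OC)[C@H:7]2C(=O)O[C@H:6]([CH:8]=[CH:1]2)[CH2:3]1`?

The step drawn here, read from left to right, is a Diels-Alder reaction of a 2-pyrone with an alkene.

The two new bonds are C7-C2 and C6-C3. No bond is drawn as broken. What is the molecule with the ring? It has a six-membered ring of five carbons and one oxygen, and the carbon bonded to that ring oxygen on one side bears a carbonyl group. Where do the reacting carbons sit? C7 is the ring carbon next to the carbonyl carbon, C6 is the ring carbon next to the ring oxygen, and each carries one hydrogen. Between them run C1 and C8, with C7 joined to C1 and C6 joined to C8. The partner is an alkene with a methylene end, C3, and a substituted end, C2, which carries an ethyl group and a methyl ester group.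

What do you find on the right-hand side? You find one bicyclic molecule, with C6 and C7 as bridgeheads linked by three bridges of two atoms each. One bridge is C3 and C2, one is C8 and C1, and one is the ring oxygen and the carbonyl carbon. C2-C3, C7-C1 and C8-C6 each drop to a single bond. C1-C8 rises to a double bond. C2 now has four carbon neighbours: C7, C3, the methylene carbon of the ethyl group and the ester carbon. C6 bears C3, C8, the ring oxygen and one hydrogen, and C7 bears C2, C1, the carbonyl carbon and one hydrogen.

By reaction energy is meant the difference between the separate, relaxed molecules of the two sides; the comparison is of electronic energies in the gas phase; only the level of the energy changes: the geometries are those of B3LYP-D3(BJ)/def2-SVP.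

This step's reaction energy reads -24.9 kcal/mol at B3LYP-D3(BJ)/def2-SVP and -30.5 kcal/mol at ωB97M-V/def2-TZVP, a shift of -5.6 kcal/mol.

For this class (317 counted steps), the shift has its median at -5.2 kcal/mol; -6.4 kcal/mol to -4.2 kcal/mol holds eight of ten; among those counted, this step lies inside that span.

For a further step of this class, take 5.2 kcal/mol off its reaction energy at B3LYP-D3(BJ)/def2-SVP to estimate the one at ωB97M-V/def2-TZVP, give or take 1.2 kcal/mol (how far the span above reaches from its median); what the margin covers is the shift's spread among the counted steps, not the error of either level.

Applied to this step, the rule turns -24.9 kcal/mol into -30.1 kcal/mol (less 5.2 kcal/mol), against -30.5 kcal/mol at ωB97M-V/def2-TZVP, 0.4 kcal/mol away, inside the margin.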